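`CCC[C:5]#[N+:2][S-:7].CS[CH:8]=[CH2:3]>>CCC[C:5]1=[N:2][S:7][C@H:8](SC)[CH2:3]1`

`CCC[C:5]#[N+:2][S-:7].NC(=O)[CH:8]=[CH2:3]>>CCC[C:5]1=[N:2][S:7][C@H:8](C(N)=O)[CH2:3]1`

Taken from left to right as drawn, each of the two reactions is a 1,3-dipolar cycloaddition of a nitrile sulfide to an alkene.

Both the methylthio member and the carbamoyl member start from the same nitrile sulfide: a propyl chain on C5, C5 triple-bonded to N2, and N2 bonded to S7, with the positive charge drawn on N2 and the negative charge on S7. Beside it on each left-hand side stands an alkene, with the double bond C3-C8 and a methylene end at C3. Each right-hand side is a single molecule with a five-membered ring. Its ring atoms in order are C5, N2, S7, C8 and C3, and the drawn charges are gone. The right-hand side has two bonds that the left-hand side has not: C5-C3 forms and S7-C8 forms. Every pair of atoms bonded on the left is still bonded on the right, but C3-C8 drops to a single bond, and C5-N2, drawn triple on the left, is drawn double on the right. The one group changed between the members sits directly on C8, an atom whose bonds change. In the methylthio member it is a methylthio group, joined through its sulfur; in the carbamoyl member it is a carbamoyl group, joined through its carbonyl carbon. On the left-hand side C8 is an alkene carbon; on the right-hand side it is the ring carbon between S7 and C3.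

Either member's reaction energy is a difference between the separate, relaxed molecules of the two sides: right-hand side less left-hand side; only the medium changes; the reaction energies stay electronic and at B3LYP-D3(BJ)/def2-SVP; lower means further towards the negative; at 1.0 kcal/mol or less apart, two reaction energies are too close to call; the four numbers rest on the structures optimised in the gas phase.

In the gas phase, -45.5 kcal/mol is computed as the reaction energy of the methylthio member, -46.4 kcal/mol as that of the carbamoyl member: too close to call, the difference being 0.9 kcal/mol.

In a conductor-like polarizable continuum model of acetonitrile the reaction energy of the methylthio member is -42.3 kcal/mol and that of the carbamoyl member -40.9 kcal/mol: a difference of 1.4 kcal/mol, and the methylthio member lies lower.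

Run the carbamoyl member's reaction forwards and the methylthio member's backwards, on paper: the energy of that exchange is the carbamoyl member's reaction energy less the methylthio member's.

Between the gas phase and the conductor-like model of acetonitrile the shifts in reaction energy are +3.2 kcal/mol for the methylthio member, +5.5 kcal/mol for the carbamoyl member; the difference reads -0.9 kcal/mol in the gas phase and +1.4 kcal/mol in the conductor-like model of acetonitrile and so changes by 2.3 kcal/mol.

In this class, where 1,131 pairs of 621 reactions are counted, one reaction energy shifts by 2.7 kcal/mol and a pair's difference by 0.8 kcal/mol (median sizes); in eight pairs out of ten the difference changes by 1.6 kcal/mol at most; ranking is possible in the gas phase for 879 pairs: in the conductor-like model of acetonitrile the ranking comes out the same in 811, opposite in 2, too close to call in 66; the pairs counted for the class include this pair.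

For a pair of the class that was not counted, the difference in the gas phase is kept as the estimate in the conductor-like model of acetonitrile, with 1.6 kcal/mol either way covering eight cases out of ten; in 811 of the 879 ranked pairs the lower member stays the same; one reaction energy alone shifts by 2.7 kcal/mol in the median, at least double the 0.8 kcal/mol of a difference; the accuracy of the continuum model is not what these counts test.

Carried over unchanged, this pair's difference would be off by 2.3 kcal/mol, outside the 1.6 kcal/mol allowed; in the gas phase no lower member can be named, while in the conductor-like model of acetonitrile the methylthio member lies lower.

How often such an estimate holds was counted on some computed cases of the class; for further cases it may hold less often.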